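`C[C:6](C)=[CH:2]N.N[CH:7]=[O:4]`

Student: How high is the barrier for closing this oxetane, and how does the number depend on the level at which it is evaluated?

Tutor: Start with the ring of four atoms in which the bonds change at the saddle point: C2, C6, O4 and C7. The whole step is `C[C:6](C)=[CH:2]N.N[CH:7]=[O:4]>>C[C:6]1(C)[O:4][CH:7](N)[CH:2]1N`. In `C[C:6](C)=[CH:2]N`, C6 carries two methyl groups and is doubly bonded to C2, which carries an amino group. In `N[CH:7]=[O:4]`, C7 carries an amino group and is doubly bonded to O4. The product is `C[C:6]1(C)[O:4][CH:7](N)[CH:2]1N`. Reading across the arrow, C2-C7 forms and C6-O4 forms. Meanwhile C6-C2 drops to a single bond, and C7-O4 drops to a single bond. Two separate molecules become one.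

The saddle point and the minima on both sides of it were optimised at B3LYP-D3(BJ)/def2-SVP in the gas phase. Every other level is a single point on those geometries. Two things are open. What does going from the geometry's own level to each of the others do to the barrier? And how high is the barrier at each of them?

An energy needs a convention, and here energies are given in electronic energy at B3LYP-D3(BJ)/def2-SVP in the gas phase, unless something else is named, and a barrier is counted from the separated molecules.

Take the shifts one level after another, beginning with the geometry's own level and its dispersion term. For the dispersion term, at B3LYP-D3(BJ)/def2-SVP, in electronic energy, the D3(BJ) dispersion term lowers the barrier, counted from the separated molecules, by 6.0 kcal/mol. Now keep the geometries and change the level. For the next level in the row, set against B3LYP-D3(BJ)/def2-SVP, M06-2X/def2-TZVP//B3LYP-D3(BJ)/def2-SVP raises the barrier, counted from the separated molecules, by 2.3 kcal/mol, both in electronic energy in the gas phase. For the last one, set against B3LYP-D3(BJ)/def2-SVP, ωB97M-V/def2-TZVP//B3LYP-D3(BJ)/def2-SVP moves the barrier, counted from the separated molecules, by 0.5 kcal/mol, which counts as about the same, both in electronic energy in the gas phase.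

With the shifts told, the barriers themselves come in the same order of levels. As computed, the barrier in electronic energy above the separated molecules in the gas phase, always with the saddle point and the minima on both sides as optimised at B3LYP-D3(BJ)/def2-SVP, comes to 56.9 kcal/mol at B3LYP-D3(BJ)/def2-SVP, 62.9 kcal/mol at B3LYP/def2-SVP, 59.2 kcal/mol at M06-2X/def2-TZVP and 57.4 kcal/mol at ωB97M-V/def2-TZVP.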